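A forecaster working from the drawing alone had the structures of the two molecules, the bonds that change, the level of theory and the medium in view. Every energy, length and bond order of the calculation stayed hidden from it. The reaction as drawn is `N#CC[N:6]=[N+:3]=[N-:7].c1cc([C:9]#[CH:5])co1>>N#CC[n:6]1[n:3][n:7][cH:5][c:9]1-c1ccoc1`. As drawn, from left to right, this step is a 1,3-dipolar cycloaddition of an azide to an alkyne. Partner A is `N#CC[N:6]=[N+:3]=[N-:7]`, which bears N3, N6 and N7, and partner B is `[CH:5]#[C:9]c1ccoc1`, which bears C5 and C9. In partner A the azide chain runs through N6, N3 and N7, and N6 carries the cyanomethyl group. In partner B a triple bond joins C9 and C5; C9 bears the furan ring and C5 bears a hydrogen. The bonds that form are N6-C9 and N7-C5, and they close a five-membered ring of N6, N3, N7, C5 and C9 in the product. The cyanomethyl group and the furan ring then stand on neighbouring ring atoms, N6 and C9.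

The forecaster reasoned that the cyanomethyl group would withdraw electrons and lower the donor orbital of the azide. It expected the furan ring to donate slightly into the alkyne. The forecaster judged the electronic match to be ordinary. The alkyne should have to bend and the azide should have to lose its linearity on the way to the saddle point. The forecaster assumed that the stabilising gain of the new ring would arrive only late. It reasoned that the two neighbouring substituents would make this approach somewhat harder still. The forecaster inferred its figure for the barrier from these points. Turning to the geometry, the forecaster reasoned that N7-C5 would be the shorter forming bond at the transition state because it pictured C5 as the more electrophilic and more open end. It expected N6-C9 to be the longer one because of the two neighbouring substituents. The forecaster concluded that both bonds would still be long at the transition state and that this point would lie early on the path.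

Now the energies. Unless something else is named, barriers are counted from the separated molecules and given in enthalpy, in the gas phase, at ωB97M-V/def2-TZVP//B3LYP-D3(BJ)/def2-SVP. The calculation gives an 18.3 kcal/mol barrier in enthalpy above the separated molecules at ωB97M-V/def2-TZVP//B3LYP-D3(BJ)/def2-SVP in the gas phase. The blind forecast of 26.0 kcal/mol for the barrier in enthalpy above the separated molecules at ωB97M-V/def2-TZVP//B3LYP-D3(BJ)/def2-SVP in the gas phase turned out 7.7 kcal/mol too high. The step as a whole carries a reaction energy of -70.1 kcal/mol in enthalpy between the separate, relaxed molecules of the two sides at ωB97M-V/def2-TZVP//B3LYP-D3(BJ)/def2-SVP in the gas phase.

Next comes the shape of the route between the two ends. The path has a single stage. The optimised saddle point has N6-C9 at 2.25 Å at the transition state. The forecast of 2.28 Å for N6-C9 turned out 0.03 Å too long, which counts as a hit. The other new bond appears with N7-C5 at 2.13 Å. The forecast of 2.12 Å for N7-C5 turned out 0.01 Å too short, which counts as a hit. As finished bonds of the ring, the two come to N6-C9 at 1.37 Å at the product end of the path and N7-C5 at 1.36 Å.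

How far have the electrons moved at the saddle point? By bond order is meant the Wiberg bond order in the IAO basis, by charge the IAO charge, at B3LYP-D3(BJ)/def2-SVP. The two new bonds carry an N6-C9 bond order of 0.24 at the transition state and an N7-C5 bond order of 0.33. Along the azide chain and the alkyne unit, the computed structure has an N6-N3 bond order of 1.42, an N3-N7 bond order of 2.14 and a C9-C5 bond order of 2.49. Between the two molecules, partner A has taken up 0.04 e of charge at the transition state, and partner B has given up 0.04 e of charge at the transition state. For the new bonds taken one at a time, N6-C9 stands at 19% of its change in bond order at the transition state, and N7-C5 stands at 24% of its change in bond order. The two forming bonds have made 22% of their change in bond order on average. The blind forecast that the transition state would be early holds: the saddle point is early.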